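Which bonds change in this step, and how high is its barrier? In `CC[C:1](=[C:8]=[O:2])[C:5](C)=[O:9].C[CH:10]=[O:3]>>CC[C:1]1=[C:5](C)[O:9][C@@H:10](C)[O:3][C:8]1=[O:2]`, C1 of the ketene bears an ethyl group and stands between the ketene carbon C8 and the acetyl carbon C5. C5 bears a methyl group and the oxygen O9, and C8 is double-bonded to O2. In the aldehyde, C10 bears a methyl group and a hydrogen and is double-bonded to O3. As drawn, from left to right, this step is a [4+2] cycloaddition of an alpha-oxoketene with a carbonyl compound to a 1,3-dioxin-4-one. Two bonds form, O9-C10 and C8-O3. C10-O3 drops to a single bond, O9-C5 drops to a single bond, C1-C8 drops to a single bond, and C5-C1 rises to a double bond. The product `CC[C:1]1=[C:5](C)[O:9][C@@H:10](C)[O:3][C:8]1=[O:2]` has a new six-membered ring made of C1, C5, O9, C10, O3 and C8. In that ring, C10 now bears O9, O3, a methyl group and a hydrogen, and it is a stereocentre as drawn. C8 now bears O3 and the carbonyl oxygen O2, and the ring double bond joins C1, with its ethyl group, to C5, with its methyl group. Counted from the separated molecules: electronic energies, gas phase, geometries from B3LYP-D3(BJ)/def2-SVP throughout. This step's barrier reads 7.4 kcal/mol at B3LYP/def2-SVP and 2.1 kcal/mol at B3LYP-D3(BJ)/def2-SVP, a move by -5.3 kcal/mol. Eight of ten of the 86 steps of its class computed alike show a move between -7.5 kcal/mol and -4.6 kcal/mol, with a median of -5.8 kcal/mol: this step lies inside that span. The barrier at B3LYP-D3(BJ)/def2-SVP of a next step computed alike is estimated by its barrier at B3LYP/def2-SVP with the class's median added, give or take 1.7 kcal/mol: of the steps counted, eight of ten or more bear that out. Taken as it is, this step's barrier at B3LYP/def2-SVP misses the one at B3LYP-D3(BJ)/def2-SVP by 5.3 kcal/mol; once the median is added the distance is 0.5 kcal/mol (the sum: 1.6 kcal/mol): within the allowance. This step is itself among the 86 steps counted.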